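`[H]/N=[C:8](\[N:3]=[C:7](N)N)[O:1]C`

Bonds made and broken in this step: C7-O1 forms and C8-O1 breaks. The methoxy oxygen O1 leaves one carbon and lands on another, with N3 as the atom between the two carbons. The whole step is `[H]/N=[C:8](\[N:3]=[C:7](N)N)[O:1]C>>C[O:1][C:7](N)(N)[N:3]=[C:8]=N`.

Reading the reactant `[H]/N=[C:8](\[N:3]=[C:7](N)N)[O:1]C`: O1 sits on C8, which also carries the imine nitrogen with its hydrogen. C8 is singly bonded to N3, and N3 is doubly bonded to C7, the carbon with two amino groups. In the product `C[O:1][C:7](N)(N)[N:3]=[C:8]=N` the methoxy group is on C7, which now has four single bonds. C7-N3 drops to a single bond and C8-N3 rises to a double bond. C8 ends up with a double bond on each side and nothing else attached.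

Shape at the saddle point: the reacting atoms O1, C8, N3 and C7 form a ring of four atoms. O1 is handed across N3 from C8 to C7.

The saddle point and the minima on both sides of it were optimised at B3LYP-D3(BJ)/def2-SVP, and the other two levels are single points on those geometries. Questions for these notes: how high is the barrier of this methoxy shift? By how much does the number move when the level changes, and in which direction?

Convention for the energies: the level is B3LYP-D3(BJ)/def2-SVP in the gas phase and the energies are given in electronic energy, unless something else is named; a barrier is counted from the minimum at the reactant end of the path.

The shifts are noted down here, and the absolute values come in the paragraph below. For one of the two single-point levels, set against B3LYP-D3(BJ)/def2-SVP, M06-2X/def2-TZVP//B3LYP-D3(BJ)/def2-SVP raises the barrier, counted from the minimum at the reactant end of the path, by 2.1 kcal/mol, both in electronic energy in the gas phase. For the other one, set against B3LYP-D3(BJ)/def2-SVP, ωB97M-V/def2-TZVP//B3LYP-D3(BJ)/def2-SVP lowers the barrier, counted from the minimum at the reactant end of the path, by 1.3 kcal/mol, both in electronic energy in the gas phase.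

Now the barriers themselves, same order of levels: on the geometries optimised at B3LYP-D3(BJ)/def2-SVP, the saddle point's and those of the minima on both sides, the barrier in electronic energy above the minimum at the reactant end of the path in the gas phase comes to 55.1 kcal/mol at B3LYP-D3(BJ)/def2-SVP, 57.3 kcal/mol at M06-2X/def2-TZVP and 53.8 kcal/mol at ωB97M-V/def2-TZVP.

Reaction energies get their own paragraph, again in the same order. At the geometry's own level the calculation finds a 25.3 kcal/mol reaction energy in electronic energy between the minima at the two ends of the path at B3LYP-D3(BJ)/def2-SVP in the gas phase. The next entry is a 22.2 kcal/mol reaction energy in electronic energy between the minima at the two ends of the path at M06-2X/def2-TZVP//B3LYP-D3(BJ)/def2-SVP in the gas phase. The third entry is a 22.4 kcal/mol reaction energy in electronic energy between the minima at the two ends of the path at ωB97M-V/def2-TZVP//B3LYP-D3(BJ)/def2-SVP in the gas phase.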